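`N#Cc1cccc([N:5]=[N+:7]=[N-:1])c1.C[C:6]#[CH:4]`

Start with the ring of five reacting atoms that the transition state holds: N5, N7, N1, C4 and C6. Where do those five atoms come from? Look at the reaction as drawn: `N#Cc1cccc([N:5]=[N+:7]=[N-:1])c1.C[C:6]#[CH:4]>>C[c:6]1[n:5](-c2cccc(C#N)c2)[n:7][n:1][cH:4]1`. As drawn, from left to right, this step is a 1,3-dipolar cycloaddition of an azide to an alkyne.

Take the left side atom by atom. The azide `N#Cc1cccc([N:5]=[N+:7]=[N-:1])c1` supplies a chain of three nitrogens: N5, N7 and N1. N5 is the nitrogen bonded to the benzene ring. N7 stands in the middle of the chain with a formal positive charge, and N1 is the end of the chain with a formal negative charge. What does the benzene ring carry? A cyano group, meta to the azide group. So on N5 you find a ring carbon, while the only neighbour of N1 is N7.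

The alkyne `[CH:4]#[C:6]C` supplies the other two atoms, C6 and C4, joined by a triple bond. What sits on them? C6 bears a methyl group, and C4 bears a hydrogen. You are looking at a terminal alkyne, with its two ends carrying different groups.

Now, what changes? Two bonds form. N5-C6 forms between the nitrogen that bears the benzene ring and the carbon that bears the methyl group. N1-C4 forms between the end of the nitrogen chain and the carbon that bears the hydrogen. And which bonds break? None, as drawn, and no atom leaves: everything on the left ends up in the one molecule on the right.

Read that right side the same way. The product `C[c:6]1[cH:4][n:1][n:7][n:5]1-c1cccc(C#N)c1` has a ring of five atoms, three nitrogens and two carbons, and you can walk round it from N5 to N7, to N1, to C4, to C6 and back to N5. N5-N7, N7-N1 and C6-C4 are all ring bonds there. The benzene ring stays on N5, and the cyano group keeps its place on that benzene ring from left to right. The methyl group stays on C6, and the hydrogen stays on C4. So the benzene ring and the methyl group stand on neighbouring ring atoms, and N7 and N1 carry nothing beyond their ring bonds.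

Counted from the complex of the two partners, the energies are electronic, at B3LYP-D3(BJ)/def2-SVP in the gas phase; how far a bond has come is measured by the share made of its change in Wiberg bond order from end to end of the path. 19.8 kcal/mol is the barrier, -63.2 kcal/mol the reaction energy. The saddle point has N5-C6 at 2.31 Å (bond order 0.23) and N1-C4 at 2.06 Å (bond order 0.35). The 204 steps of its class, computed alike, have a median of 22% for how far the two forming bonds have come at the saddle point, and eight of ten lie between 21% and 24%; here it is 22% on the mean: this step lies at that median. Up to a reaction energy of -66.6 kcal/mol, their median, these steps make up the more downhill half, with saddle points at a median of 21%; the other half at 22%: within a point of each other: in this class the two halves do not part; this step is of the less downhill half. Beside two other classes computed alike, from the most downhill on, each with its median reaction energy and the median of how far the bonds have come at its saddle points: this step's class, 204 steps: -66.6 kcal/mol, 22%; a 1,3-dipolar cycloaddition of a diazo compound to a thiocarbonyl group, 64 steps: -21.1 kcal/mol, 32%; an addition of a carboxylic acid to a carbodiimide over a ring of six, giving the O-acylisourea, 47 steps: -5.9 kcal/mol, 48%. Within 2 points of the median of this step's class: there lie eight of ten or more of its steps, and so much a next step of the class has to allow for.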